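`C[C@@H:8]1[CH:3]=[C:9](c2ccccc2)[O:2]1`

Study note for later, read straight off the drawing: C8 carries a methyl group and one hydrogen, C9 carries a phenyl group, and C3 carries one hydrogen. O2 has no substituent of its own and is bonded to C8 and to C9. The reaction as drawn is `C[C@@H:8]1[CH:3]=[C:9](c2ccccc2)[O:2]1>>C/[CH:8]=[CH:3]/[C:9](c1ccccc1)=[O:2]`. The step drawn here, read from left to right, is a four-electron ring opening of a 2H-oxete.

The reactant `C[C@@H:8]1[CH:3]=[C:9](c2ccccc2)[O:2]1` has a four-membered ring of one oxygen and three carbons, closed in the order O2, C8, C3, C9. Inside that ring, C3 and C9 share the double bond, and C8 is the saturated ring carbon, a stereocentre as drawn. O2 is an ether-type oxygen, bonded to a saturated carbon at C8 and to an alkene carbon at C9. The phenyl ring is attached directly to the double bond at C9.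

Four bonds change, all between the ring atoms. O2-C8 breaks, and that opens the ring. O2-C9 rises to a double bond. C3-C8 rises to a double bond. C9-C3 drops to a single bond. No bond forms between atoms that were unconnected in the reactant, and no hydrogen changes its atom. The methyl group and the phenyl ring stay as drawn on both sides.

The product `C/[CH:8]=[CH:3]/[C:9](c1ccccc1)=[O:2]` is an open-chain phenyl ketone with a new carbonyl group at C9 and a new alkene between C3 and C8. That alkene is drawn trans, with the methyl group on C8 opposite C9. C8 is now an alkene carbon, and its stereocentre is gone. O2 now bears C9 alone.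

Electronic energies in the gas phase, barriers from the reactant at its lowest located minimum; both levels on geometries from B3LYP-D3(BJ)/def2-SVP. This step's barrier is 23.0 kcal/mol at B3LYP-D3(BJ)/def2-SVP and 21.2 kcal/mol at B3LYP-D3(BJ)/def2-TZVP: it moves by -1.8 kcal/mol. That move has a median of -1.8 kcal/mol in its class (206 steps computed alike) and runs from -2.4 kcal/mol to -1.3 kcal/mol in eight of ten: this step lies inside that span. For a next step of this class computed alike: add the class's median to the barrier at B3LYP-D3(BJ)/def2-SVP and allow for 0.6 kcal/mol: so near the sum came to the barrier at B3LYP-D3(BJ)/def2-TZVP in eight of ten or more of these steps. Tried on this step: 21.2 kcal/mol expected, 21.2 kcal/mol found at B3LYP-D3(BJ)/def2-TZVP: off by 0.0 kcal/mol, inside the allowance.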